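Two bonds have to be made in `C[C:4]1=[N+:2]([O-:8])CCC1.C[C:3]#[C:9]CC#N>>C[C@:4]12CCC[N:2]1[O:8][C:3](C)=[C:9]2CC#N`: C4-C9 and O8-C3. The step drawn here, read from left to right, is a 1,3-dipolar cycloaddition of a nitrone to an alkyne.

The drawn ends settle the bookkeeping. On the left, C4 is doubly bonded to N2, which carries the positive charge, and N2 holds O8, which carries the negative one. In the other molecule C9 and C3 share a triple bond; C3 bears a methyl group and C9 bears a methylene that leads to the cyano group. No bond breaks outright: C4-N2 drops to a single bond and C9-C3 drops to a double bond. The new ring holds five atoms, namely C4, C9, C3, O8 and N2, and it is fused to the ring that was already there. The drawn product carries no formal charges.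

What the drawing leaves open is a height. How high does the saddle point stand over the two separated molecules? When someone speaks of the barrier of this step, which number is meant? How far apart do the numbers lie that all describe this one saddle point?

Begin with the bare electronic energy. The level is ωB97M-V/def2-TZVP//B3LYP-D3(BJ)/def2-SVP in the gas phase, the energies are given in electronic energy and a barrier is counted from the separated molecules, unless something else is named. On that footing the calculation finds a 12.3 kcal/mol barrier at ωB97M-V/def2-TZVP//B3LYP-D3(BJ)/def2-SVP in the gas phase, in electronic energy, above the separated molecules. Everything that comes next keeps the same saddle point and changes only what is counted.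

What happens once the vibrations bring in their zero-point energy? The saddle point then stands at a 13.8 kcal/mol barrier at ωB97M-V/def2-TZVP//B3LYP-D3(BJ)/def2-SVP in the gas phase, in electronic energy with zero-point energy, above the separated molecules. As a shift, the barrier, counted from the separated molecules, rises by 1.5 kcal/mol when electronic energy with zero-point energy takes the place of electronic energy at B3LYP-D3(BJ)/def2-SVP in the gas phase.

Enthalpy is the next kind of energy. The enthalpy of activation is the heat taken up at constant pressure in going from the separated molecules to the saddle point, thermal motion included. For this step the climb comes out as a 13.1 kcal/mol barrier at ωB97M-V/def2-TZVP//B3LYP-D3(BJ)/def2-SVP in the gas phase, in enthalpy, above the separated molecules. As a shift, the barrier, counted from the separated molecules, moves by 0.8 kcal/mol when enthalpy takes the place of electronic energy at B3LYP-D3(BJ)/def2-SVP in the gas phase: the two values count as about the same.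

What does free energy make of the same saddle point? The calculation has a 27.8 kcal/mol barrier at ωB97M-V/def2-TZVP//B3LYP-D3(BJ)/def2-SVP in the gas phase, in free energy (harmonic, 1 atm), above the separated molecules. Seen as a shift, the barrier, counted from the separated molecules, rises by 15.5 kcal/mol when free energy (harmonic, 1 atm) takes the place of electronic energy at B3LYP-D3(BJ)/def2-SVP in the gas phase.

And the treatment of the low modes? The treatment after Grimme gives a 28.0 kcal/mol barrier at ωB97M-V/def2-TZVP//B3LYP-D3(BJ)/def2-SVP in the gas phase, in free energy (low modes after Grimme, 1 atm), above the separated molecules.

One choice remains, the standard state. With that choice changed, the harmonic treatment arrives at a 25.9 kcal/mol barrier at ωB97M-V/def2-TZVP//B3LYP-D3(BJ)/def2-SVP in the gas phase, in free energy (harmonic, 1 M), above the separated molecules. The treatment after Grimme arrives at a 26.1 kcal/mol barrier at ωB97M-V/def2-TZVP//B3LYP-D3(BJ)/def2-SVP in the gas phase, in free energy (low modes after Grimme, 1 M), above the separated molecules. In this last form, the barrier, counted from the separated molecules, rises by 13.8 kcal/mol when free energy (low modes after Grimme, 1 M) takes the place of electronic energy at B3LYP-D3(BJ)/def2-SVP in the gas phase.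

Where does the step lead?

The step shows a reaction energy of -35.7 kcal/mol at B3LYP-D3(BJ)/def2-SVP in the gas phase, in electronic energy, between the minima at the two ends of the path.

It also shows a reaction energy of -40.8 kcal/mol at ωB97M-V/def2-TZVP//B3LYP-D3(BJ)/def2-SVP in the gas phase, in electronic energy, between the minima at the two ends of the path.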